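At the reactant end of the path no bond has started to change, and what stands there is `CO[C:7](=O)[C@@:9]1(C)[CH:1]=[CH:4][C:6](OC(C)=O)=[CH:3]1`. It is a five-membered carbon ring with two double bonds and one saturated ring carbon. That saturated carbon, C9, carries a methyl group and a methyl ester group, and the ester is attached through its carbonyl carbon, C7. C9 has four different partners, so it is a stereocentre as drawn. Going round the ring from C9, one meets C1 and C4, joined by a double bond, then C6, which carries an acetoxy group, then C3, which carries one hydrogen and is double-bonded to C6. C3 closes the ring back onto C9. The other end of the path is `CO[C:7](=O)[C@H:3]1[C:9](C)=[CH:1][CH:4]=[C:6]1OC(C)=O`. As drawn, from left to right, this step is a [1,5]-sigmatropic shift of an acyl group around a cyclopentadiene ring.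

Now the bonds, one at a time. C7-C9 breaks. C7-C3 forms. The ester group thus leaves C9 and ends up on C3, its ring neighbour, and the group itself stays intact, with its carbonyl oxygen and its methoxy group as drawn. The ring changes its pattern of double bonds as well. C3-C6 drops to a single bond, and C4-C1 drops to a single bond. C9-C1 rises to a double bond, and C6-C4 rises to a double bond. The ring stays five-membered and stays closed from end to end.

Next, what the reacting atoms bear. C9 keeps its methyl group throughout, so the carbon that gives up the ester is a methyl-bearing carbon, and in the product it is a ring double-bond carbon with that methyl group as its only substituent. C3 keeps its hydrogen, and in the product it holds the hydrogen and the ester group, which makes it the new stereocentre as drawn. Its other ring neighbour is C6, which keeps the acetoxy group, so the ester arrives on a carbon flanked by the methyl-bearing C9 and the acetoxy-bearing C6. C1 and C4 each carry one hydrogen at both ends.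

Counted from the minimum at the reactant end of the path, the energies are electronic, at B3LYP-D3(BJ)/def2-SVP in the gas phase; how far a bond has come is measured by the share made of its change in Wiberg bond order from end to end of the path. The step has a barrier of 28.4 kcal/mol and a reaction energy of -5.2 kcal/mol. The saddle point has C7-C3 at 1.85 Å (bond order 0.45) and C7-C9 at 1.87 Å (bond order 0.45). On the mean the two forming and breaking bonds have come 50% of their way at the saddle point; the 184 steps of its class computed alike show a median of 49%, eight of ten between 48% and 52%: this step lies inside that span. Halved at the median of their reaction energies, -2.7 kcal/mol, these steps show a median of 49% at the saddle points of the half with the lower reaction energies and of 50% in the other half: within a point of each other: in this class the two halves do not part; this step is of the half with the lower reaction energies. The 167 classes computed alike, cut in three by their median reaction energies: in the most downhill third (-107.9 kcal/mol to -35.0 kcal/mol) the classes' saddle points lie at a median of 26%, in the middle third at 39%, in the third at the uphill end (-7.8 kcal/mol to +38.4 kcal/mol) at 51%; this step's class, at -2.7 kcal/mol, is of the last third; for related steps textbooks know this direction, the more downhill the earlier the saddle point, as the Hammond postulate. In this step's class the bonds have come within 3 points of the class's median in eight of ten or more of the steps: so much to allow for on a next step of the class.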